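`C[C:2]1=[C:7](C)[C@@H:5](O)[C:9]1=O`

The bonds to make and break all lie in the ring of this step, C5-C9, C5-C7, C7-C2 and C9-C2: `C[C:2]1=[C:7](C)[C@@H:5](O)[C:9]1=O>>C[C:2](=[C:9]=O)/[C:7](C)=[CH:5]/O`. Steps of two public data sets, computed anew, with the same pattern of forming, breaking and order-changing bonds between the same elements make up its class.

The starting material is a cyclobutenone, a four-membered carbocycle made of C2, C7, C5 and C9. C2 and C7 are the two alkene carbons, and each carries a methyl group. C5 is the saturated ring carbon: it carries a hydroxyl group and a hydrogen and is a stereocentre as drawn. C9 is the carbonyl carbon, bonded to C5 and C2 and double-bonded to its oxygen. The hydroxyl group and the two methyl groups are the whole list of substituents, and no reagent, charge or metal appears on either side. One molecule goes in and one comes out, an isomer of the starting material.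

C5-C9 breaks, and that is the one bond lost outright; no new pair of atoms gets bonded. The other three ring bonds change order: C5-C7 rises to a double bond, C7-C2 drops to a single bond and C9-C2 rises to a double bond. At the saddle point the reacting atoms form a ring of four atoms. The product is an open chain. What is new in it is a ketene, with C9 now bearing only its oxygen and C2, and an enol, with C5 bearing its hydroxyl group and hydrogen on the new double bond to C7, drawn with the hydroxyl group trans to C2. The methyl groups stay on C2 and C7.

The geometries come from B3LYP-D3(BJ)/def2-SVP; the barriers, electronic energies in the gas phase, count from the minimum at the reactant end of the path. From B3LYP/def2-SVP to B3LYP-D3(BJ)/def2-SVP this step's barrier goes from 24.1 kcal/mol to 23.6 kcal/mol: by -0.5 kcal/mol. Of its class 40 steps are computed alike: for them that move has a median of -0.4 kcal/mol, and eight of ten lie between -0.7 kcal/mol and -0.1 kcal/mol: this step lies inside that span. Add the class's median to a barrier at B3LYP/def2-SVP: in eight of ten or more of these steps the sum lay within 0.3 kcal/mol of the barrier at B3LYP-D3(BJ)/def2-SVP; on a next step of the class allow for as much. This step's own sum, 23.7 kcal/mol, misses its barrier at B3LYP-D3(BJ)/def2-SVP by 0.1 kcal/mol: within the allowance; taken as it is, the barrier at B3LYP/def2-SVP misses that at B3LYP-D3(BJ)/def2-SVP by 0.5 kcal/mol; this step is itself among the 40 steps counted.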